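The azide `[N-:7]=[N+:6]=[N:2]c1cccc(Cl)c1` carries a meta-chlorophenyl ring on N2, the end nitrogen N7 bears no substituent, and N6 stands between them. The alkene `CO/[CH:4]=[CH:8]/[N+](=O)[O-]` has a methoxy group on C4 and a nitro group on C8, each carbon also holds one hydrogen, and the two groups lie trans across the double bond. Drawn in full, the step is `Clc1cccc([N:2]=[N+:6]=[N-:7])c1.CO/[CH:4]=[CH:8]/[N+](=O)[O-]>>CO[C@@H:4]1[N:7]=[N:6][N:2](c2cccc(Cl)c2)[C@H:8]1[N+](=O)[O-]`. As drawn, from left to right, this step is a 1,3-dipolar cycloaddition of an azide to an alkene. Two bonds form, N2-C8 and N7-C4. C8-C4 and N2-N6 each drop to a single bond. The product holds a five-membered ring, with the aryl ring on N2, the methoxy group on C4 and the nitro group on C8.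

The forecaster reasoned that loss of dipole linearity would cost energy in any addition of an aryl azide. It argued that the methoxy and nitro groups would polarise the alkene strongly. That polarisation should make the barrier smaller than for an unactivated alkene. The forecaster judged that the meta chlorine would have a small effect. For the overall change, turning one pi bond of the alkene and one pi bond of the azide into two sigma bonds was expected to release energy. The forecaster thought that lost conjugation between the methoxy group, the alkene and the nitro group would temper that gain.

How high is the climb to the transition state? What follows is electronic energy at ωB97M-V/def2-TZVP on geometries from B3LYP-D3(BJ)/def2-SVP in the gas phase, with each barrier counted from the separated molecules, wherever nothing else is named. The calculation finds a barrier of 23.4 kcal/mol above the separated molecules, in electronic energy at ωB97M-V/def2-TZVP//B3LYP-D3(BJ)/def2-SVP in the gas phase for the transition state, in which the reacting atoms form a ring of five atoms. The blind forecast of 21.0 kcal/mol for the barrier in electronic energy above the separated molecules at ωB97M-V/def2-TZVP//B3LYP-D3(BJ)/def2-SVP in the gas phase came out 2.4 kcal/mol too low.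

Vibrations enter next, and the zero-point correction gives a barrier of 23.7 kcal/mol above the separated molecules, in electronic energy with zero-point energy at ωB97M-V/def2-TZVP//B3LYP-D3(BJ)/def2-SVP in the gas phase. The barrier, counted from the separated molecules, moves by 0.0 kcal/mol when enthalpy takes the place of electronic energy at B3LYP-D3(BJ)/def2-SVP in the gas phase: the two values count as about the same. The quantity that enters the rate of a step is the work needed to carry the reactants to the transition state at a stated temperature and standard state. The harmonic treatment gives a barrier of 36.5 kcal/mol above the separated molecules, in free energy (harmonic, 1 atm) at ωB97M-V/def2-TZVP//B3LYP-D3(BJ)/def2-SVP in the gas phase. Beside it stands the treatment of the low modes, with a barrier of 37.7 kcal/mol above the separated molecules, in free energy (low modes after Grimme, 1 atm) at ωB97M-V/def2-TZVP//B3LYP-D3(BJ)/def2-SVP in the gas phase. The standard state is the remaining setting: the harmonic route reaches a barrier of 34.6 kcal/mol above the separated molecules, in free energy (harmonic, 1 M) at ωB97M-V/def2-TZVP//B3LYP-D3(BJ)/def2-SVP in the gas phase, and the low-mode route reaches a barrier of 35.8 kcal/mol above the separated molecules, in free energy (low modes after Grimme, 1 M) at ωB97M-V/def2-TZVP//B3LYP-D3(BJ)/def2-SVP in the gas phase.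

Where does the step lead? The step has a reaction energy that comes to -22.6 kcal/mol between the minima at the two ends of the path, in electronic energy at ωB97M-V/def2-TZVP//B3LYP-D3(BJ)/def2-SVP in the gas phase. It also shows a reaction energy that comes to -15.9 kcal/mol between the minima at the two ends of the path, in electronic energy at B3LYP-D3(BJ)/def2-SVP in the gas phase. It has a reaction energy that comes to -26.8 kcal/mol between the separate, relaxed molecules of the two sides, in electronic energy at ωB97M-V/def2-TZVP//B3LYP-D3(BJ)/def2-SVP in the gas phase. The blind forecast of -22.0 kcal/mol for the reaction energy in electronic energy between the separate, relaxed molecules of the two sides at ωB97M-V/def2-TZVP//B3LYP-D3(BJ)/def2-SVP in the gas phase came out 4.8 kcal/mol too high.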